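`c1ccccc1C1(c2ccccc2)O[C@H](CO1)[C@@H]([N:8](CCC[CH2:3][Br:5])C)C`

The forecaster thought of a backside attack of N8 on C3 on seeing `c1ccccc1C1(c2ccccc2)O[C@H](CO1)[C@@H]([N:8](CCC[CH2:3][Br:5])C)C>>c1(ccccc1)C1(c2ccccc2)OC[C@@H](O1)[C@H](C)[N+:8]1(CCC[CH2:3]1)C.[Br-:5]`. In kind, the step is a displacement of bromide by an amine of the same chain, which closes a ring. I read the drawing myself. N8 bears a methyl group and a branched carbon next to the dioxolane ring. Br5 sits on C3 of the chain on N8. N8-C3 forms and C3-Br5 breaks. The product holds a five-membered ring with a positive nitrogen, and bromide stands apart from it.

I have two questions. What is the barrier? How long are the two changing bonds at the transition state? I take the forecaster's reasoning on each in turn.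

The forecaster reasoned that two neutral ends would become separated charges. It reasoned that nothing in the gas phase would stabilise the transition state from outside. Bromide should be a good leaving group. A primary carbon like C3 should help as well. The tertiary nitrogen was thought to be fairly electron-rich. Its alkyl groups should help to stabilise the developing positive charge. The branched substituent should cost something as the nitrogen becomes four-coordinate. The forecaster judged that the short tether could not allow a perfectly linear approach. That bend at C3 should cost something too. The tight ion pair should give electrostatic relief. The forecaster concluded that these factors would balance at one firm barrier.

Now the lengths. The forecaster reasoned that charge separation in the gas phase would pay off only with the bromide pulled far from carbon. The forming N8-C3 bond should be a little longer than in an unconstrained attack because of the ring constraint and the branched substituent.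

I leave the forecast there and turn to the calculation. The source of coordinates and energies is the neural network potential OrbMol v2. As for the energies, the zero is the starting minimum, in gas-phase electronic energy.

I take the height of the step. The ring closure costs a 24.1 kcal/mol barrier. The blind forecast of 24.0 kcal/mol for the barrier lies 0.1 kcal/mol under the calculated value. Next comes a reaction energy of -5.4 kcal/mol between the two end minima, the products lying together as an ion pair. The barrier rests on one initial conformer.

I move on to the geometry. Bond orders are Wiberg's, computed with GFN2-xTB.

I begin with the new bond. The product has an N8-C3 length of 1.52 Å at the product end. The saddle point has a bond order of 0.36 for N8-C3 at the transition state and an N8-C3 distance of 2.00 Å at the saddle. The guess of 2.05 Å for N8-C3 is 0.05 Å longer than the calculated value.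

One bond remains. The reactant has C3-Br5 at 1.95 Å at the path's start. The saddle point has a bond order of 0.52 for C3-Br5 at the saddle point and a C3-Br5 distance of 2.52 Å at the saddle point. The forecast of 2.55 Å for C3-Br5 is 0.03 Å longer than the calculated value. The potential stands in for ωB97M-V in def2-TZVPD.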